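`C[CH:2]=[N+:5]=[N-:9].C[C:4]([N+](=O)[O-])=[CH2:1]`

A methyl group and a single hydrogen sit on C2 of diazoethane, `C[CH:2]=[N+:5]=[N-:9]`. Next to C2 stands N5, the central nitrogen, which carries a formal positive charge, and at the end of the chain stands N9, which carries a formal negative charge. The partner is an alkene with two unlike ends, `C[C:4]([N+](=O)[O-])=[CH2:1]`. C4 bears a methyl group and a nitro group, the latter attached through its nitrogen, whereas C1 is a methylene end with two hydrogens and no other substituent.

The two molecules join at both of their ends. C2-C1 forms between the substituted carbon of diazoethane and the methylene end of the alkene, and N9-C4 forms between the terminal nitrogen and the carbon that bears the methyl and nitro groups. C2-N5 drops to a single bond, and C1-C4 drops to a single bond. At the transition state, C2, N5, N9, C4 and C1 form a ring of five atoms.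

The product is `C[C@@H:2]1[N:5]=[N:9][C@@:4](C)([N+](=O)[O-])[CH2:1]1`, a ring of five atoms that runs C2, N5, N9, C4, C1 and back to C2. As drawn, N5 and N9 are joined by a double bond in the reactant and in the product, and in the product neither nitrogen carries a formal charge. The methyl group and the hydrogen of diazoethane stay on C2, now a ring carbon between N5 and C1. The methyl and nitro groups stay on C4, which lies in the ring between N9 and C1. C1 keeps its two hydrogens and is the ring methylene between C2 and C4. The nitro group keeps its formal charges. The product holds every atom of both reactants, and C2 and C4 are its two stereocentres, each drawn with a defined configuration.

A card of this reaction's class is counted over 55 reactions that we have computed ourselves, each with a path that joins its two ends; each is, as drawn, a 1,3-dipolar cycloaddition of a diazo compound to an alkene; all of them are computed here along the path that bonds the substituted carbon of the alkene to the nitrogen end of the dipole, pair a diazo compound with a 1,1-disubstituted alkene, and vary in the group on the diazo carbon and in the second group on the carbon that bears a methyl group. The level is ωB97M-V/def2-TZVP//B3LYP-D3(BJ)/def2-SVP in the gas phase, the energies are electronic, and a barrier counts from the separated molecules. The card's median barrier is 16.9 kcal/mol, and eight of ten of its barriers lie between 11.4 kcal/mol and 22.4 kcal/mol. As an estimate for a member left out, the median of the others has a mean absolute error of 3.8 kcal/mol; for 31% of the members it lies within two kcal/mol. For this reaction the estimate, the median of the other members, is 16.9 kcal/mol. Calculated, the barrier is 6.7 kcal/mol. This barrier lies under the lower end of the span in which eight of ten of the card's barriers lie. The estimate came out 10.2 kcal/mol too high, a miss larger than the card's mean error of 3.8 kcal/mol. At the saddle point, C2-C1 measures 2.11 Å to 2.24 Å in eight of ten of the card's reactions, 2.20 Å by the card's estimate and 2.17 Å in the calculation; N9-C4 measures 2.21 Å to 2.47 Å in eight of ten of the card's reactions, 2.32 Å by the card's estimate and 2.48 Å in the calculation. As judged by how far its bonds have changed, the saddle point is early.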